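`COC(=O)c1ccc[c:4]([O:7]/[C:2](C(F)(F)F)=[N:5]/C)c1`

Let us start with the left-hand structure on the board. C4 is a carbon of a benzene ring, with a methyl ester group meta to it, and C4 carries O7. O7 links to C2, and C2 bears a trifluoromethyl group and a double bond to N5, which carries a methyl group. Drawn in full, the step is `COC(=O)c1ccc[c:4]([O:7]/[C:2](C(F)(F)F)=[N:5]/C)c1>>COC(=O)c1ccc[c:4]([N:5](C)[C:2](C(F)(F)F)=[O:7])c1`. The step drawn here, read from left to right, is a Chapman rearrangement.

Which bonds must change? Reading across the arrow, the ring leaves oxygen for nitrogen: C4-N5 forms and C4-O7 breaks. O7-C2 rises to a double bond, and C2-N5 drops to a single bond. Now the open questions. How high is the saddle point of this shift, and what energy separates its two ends? How far do those numbers differ from one level to another?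

We optimise the saddle point and the minima on both sides at B3LYP-D3(BJ)/def2-SVP, and every other level is a single point on those geometries. The level is B3LYP-D3(BJ)/def2-SVP in the gas phase, the energies are given in electronic energy and a barrier is counted from the reactant at its lowest located minimum, unless something else is named. The climb comes out as a barrier of 43.3 kcal/mol above the reactant at its lowest located minimum, in electronic energy at B3LYP-D3(BJ)/def2-SVP in the gas phase. For the whole step the calculation gives a reaction energy of -21.5 kcal/mol between the reactant and the product, each at its lowest located minimum, in electronic energy at B3LYP-D3(BJ)/def2-SVP in the gas phase.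

We keep those geometries and turn to ωB97M-V/def2-TZVP. The climb is now a barrier of 43.2 kcal/mol above the reactant at its lowest located minimum, in electronic energy at ωB97M-V/def2-TZVP//B3LYP-D3(BJ)/def2-SVP in the gas phase. The whole step comes to a reaction energy of -21.5 kcal/mol between the reactant and the product, each at its lowest located minimum, in electronic energy at ωB97M-V/def2-TZVP//B3LYP-D3(BJ)/def2-SVP in the gas phase. In electronic energy in the gas phase, the change from B3LYP-D3(BJ)/def2-SVP to ωB97M-V/def2-TZVP//B3LYP-D3(BJ)/def2-SVP moves the barrier, counted from the reactant at its lowest located minimum, by 0.1 kcal/mol: the two values count as about the same.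

Then we take the next functional on our list, with the same basis set, ωB97X-D/def2-TZVP. Here the climb stands at a barrier of 43.4 kcal/mol above the reactant at its lowest located minimum, in electronic energy at ωB97X-D/def2-TZVP//B3LYP-D3(BJ)/def2-SVP in the gas phase. For the whole step we write down a reaction energy of -22.3 kcal/mol between the reactant and the product, each at its lowest located minimum, in electronic energy at ωB97X-D/def2-TZVP//B3LYP-D3(BJ)/def2-SVP in the gas phase. In electronic energy in the gas phase, the change from B3LYP-D3(BJ)/def2-SVP to ωB97X-D/def2-TZVP//B3LYP-D3(BJ)/def2-SVP moves the barrier, counted from the reactant at its lowest located minimum, by 0.1 kcal/mol: the two values count as about the same.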